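`C[C:6]#[N+:4][CH2-:8].C[C:3](CC#N)=[CH2:1]>>C[C:6]1=[N:4][CH2:8][C@@:3](C)(CC#N)[CH2:1]1`

`C[C:6]#[N+:4][CH2-:8].CCC[C:3](C)=[CH2:1]>>CCC[C@@:3]1(C)[CH2:8][N:4]=[C:6](C)[CH2:1]1`

Read from left to right, both reactions drawn here are of one class: each is a 1,3-dipolar cycloaddition of a nitrile ylide to an alkene.

The cyanomethyl member and the propyl member differ in one group on the alkene: C3 carries a cyanomethyl group in the first and a propyl group in the second. The ylide partner is identical in both reactions. It has a methyl group on C6, C6 is triple-bonded to N4, which carries the plus charge, and N4 is joined to C8, a methylene end with the minus charge. Each alkene partner is a terminal one: C1 is a methylene end, double-bonded to C3, and C3 bears a methyl group beside the changed group. In both reactions two bonds form, C6-C1 and C8-C3, and nothing breaks outright. C1-C3 drops to a single bond, and C6-N4 drops to a double bond. The changed group sits directly on a reacting atom, C3, which takes on the new bond to C8. Each product is a five-membered ring holding one nitrogen, a cyclic imine with a methyl group on the imine carbon. In that ring, C3 ends up with four carbon neighbours: C1, C8, the methyl group and the changed group.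

Both kinds of energy rest on the geometries computed at B3LYP-D3(BJ)/def2-SVP, and the harmonic frequencies are computed there too; a gap is called only where it is larger than 1.0 kcal/mol; either member's barrier starts from the separated molecules; all barriers here come from one level, B3LYP-D3(BJ)/def2-SVP, in the gas phase; 298.15 K and 1 atm, ideal gas, are the conditions of the free energies; at the saddle point the two molecules move as one: of two molecules' translation and rotation only one molecule's is left, and the free energy counts that loss where the electronic energy does not.

For the cyanomethyl member the barrier in electronic energy is 3.2 kcal/mol, for the propyl member it is 6.8 kcal/mol; the gap is 3.6 kcal/mol, and the lower barrier is the cyanomethyl member's.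

The cyanomethyl member comes to a barrier of 16.3 kcal/mol in free energy, the propyl member to one of 19.6 kcal/mol, a gap of 3.3 kcal/mol with the cyanomethyl member as the lower.

From electronic energy to free energy the cyanomethyl member's barrier moves by +13.1 kcal/mol and the propyl member's by +12.8 kcal/mol; the propyl member's barrier less the cyanomethyl member's makes a gap of +3.6 kcal/mol before the change and of +3.3 kcal/mol after, a move of 0.3 kcal/mol.

Across 84 counted pairs of 96 reactions in this class, the sizes of the moves have these medians: 13.1 kcal/mol for a barrier, 0.3 kcal/mol for a gap; for eight of ten gaps the move is 0.7 kcal/mol or less; taken over the 57 pairs whose gap is called in electronic energy: the same order in free energy in 55, the other order in none, too close to call in 2; this pair is among those counted.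

As for a further pair of this class, carry the gap over from electronic energy to free energy unchanged and allow 0.7 kcal/mol, which covers eight cases of ten; a single barrier is another matter: its median move, 13.1 kcal/mol, is at least twice the gap's, 0.3 kcal/mol; the 0.7 kcal/mol comes from the spread of the gaps' moves and says nothing of the error of the harmonic treatment.

Worked on this pair: a move of 0.3 kcal/mol, within the allowance of 0.7 kcal/mol; the cyanomethyl member has the lower barrier in electronic energy and in free energy alike: the order holds.

How often such an estimate holds was counted on some computed cases of the class; for further cases it may hold less often.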